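The hydrogen member: `C/[N:9]=[CH:5]/[CH:6]=[C:1](/C)[O:4][C:7](C)=O>>C[N:9](/[CH:5]=[CH:6]\[C:1](C)=[O:4])[C:7](C)=O`

The cyclopropyl member: `C/[N:9]=[C:5](C1CC1)/[CH:6]=[C:1](/C)[O:4][C:7](C)=O>>C[N:9](/[C:5](C1CC1)=[CH:6]\[C:1](C)=[O:4])[C:7](C)=O`

One class holds both reactions shown: taken from left to right as drawn, either one is a 1,5-shift of an acyl group from oxygen to nitrogen.

One change separates the two structures: the hydrogen atom on C5 of the hydrogen member is a cyclopropyl ring in the cyclopropyl member. On the left-hand side of each reaction stands an open chain. N9, with its methyl group, sits at one end, joined through C5 and C6 to C1; C1 holds a methyl group and O4, and O4 carries the acetyl group, whose carbonyl carbon is C7. On the right-hand side the acetyl group stands on N9, and C1 and O4 form a ketone at the other end of the chain. For both members, N9-C7 forms and O4-C7 breaks. C5-C6 rises to a double bond, C1-O4 rises to a double bond, N9-C5 drops to a single bond and C6-C1 drops to a single bond. On each side the changed group sits on C5 itself, an atom whose bonds change. N9, next to C5, is the atom that holds the new bond to C7.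

A difference of 1.0 kcal/mol or less is too close to call; above that, the lower reaction energy is the more negative or less positive one; the reaction energies compared are electronic ones, from the single level B3LYP-D3(BJ)/def2-SVP; the structures of reactants and products were optimised once, in the gas phase, and both media use them; for both members the reaction energy is taken between the reactant and the product, each at its lowest located minimum, right-hand side less left-hand side.

The reaction energies in the gas phase are -9.5 kcal/mol (the hydrogen member) and -12.9 kcal/mol (the cyclopropyl member), so that the cyclopropyl member lies 3.4 kcal/mol lower.

In a conductor-like polarizable continuum model of acetonitrile the hydrogen member shows a reaction energy of -11.4 kcal/mol, the cyclopropyl member one of -15.5 kcal/mol: the cyclopropyl member is lower in reaction energy by 4.1 kcal/mol.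

Subtracting the hydrogen member's reaction energy from the cyclopropyl member's gives the energy of a formal exchange: the cyclopropyl member's reaction forwards, the hydrogen member's backwards.

Putting the conductor-like model of acetonitrile in place of the gas phase shifts the hydrogen member's reaction energy by -1.9 kcal/mol and the cyclopropyl member's by -2.6 kcal/mol; that takes the difference from -3.4 kcal/mol to -4.1 kcal/mol: a change of 0.7 kcal/mol.

Within the class (168 counted pairs from 147 reactions), by size, reaction energies shift by 2.0 kcal/mol in the median and differences change by 1.1 kcal/mol; eight in ten differences change by no more than 2.2 kcal/mol; a lower member can be named in the gas phase in 107 pairs: in the conductor-like model of acetonitrile the same member is lower in 82, the other in 2, and the call is too close in 23; that count includes this pair.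

If a further pair from the class is to be judged, the difference in the gas phase serves as the estimate in the conductor-like model of acetonitrile, to within 2.2 kcal/mol eight times out of ten; the ranking is kept in 82 of 107 ranked pairs; the 1.1 kcal/mol of a difference compares with 2.0 kcal/mol for a reaction energy on its own: larger, though not double; whether the continuum model is right in itself, these counts do not say.

In this pair the difference changes by 0.7 kcal/mol, within the rule's 2.2 kcal/mol; in the gas phase as in the conductor-like model of acetonitrile, the lower reaction energy belongs to the cyclopropyl member.

How often such an estimate holds was counted on some computed cases of the class; for further cases it may hold less often.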